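`Br[C:6]([CH:3]=[CH2:7])=[CH2:8].Fc1cc(F)cc(C[CH:2]=[O:4])c1`

Let's start with what is drawn on the board. Bromine sits on C6, right beside the methylene end C8. The other methylene end, C7, hangs on C3, which carries a hydrogen. Across from them stands the aldehyde: C2 holds O4 and a hydrogen, and a methylene links C2 to a benzene ring with two fluorine atoms.

We write the step out in full: `Br[C:6]([CH:3]=[CH2:7])=[CH2:8].Fc1cc(F)cc(C[CH:2]=[O:4])c1>>Fc1cc(F)cc(C[C@H:2]2[CH2:8][C:6](Br)=[CH:3][CH2:7][O:4]2)c1`.

As drawn, from left to right, this step is a hetero-Diels-Alder reaction of a diene with a heterodienophile.

Reading the labels, C8-C2 forms and C7-O4 forms, so a six-membered ring closes. In the same step C2-O4 drops to a single bond, C8-C6 drops to a single bond, C3-C7 drops to a single bond, and C6-C3 rises to a double bond. C6 keeps its bromine.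

The calculation locates a saddle point for this step, and there the reacting atoms form a ring of six atoms, with an exo shape. The saddle point and the minima on both sides were optimised at B3LYP-D3(BJ)/def2-SVP, and each other level is a single point on those geometries.

That leaves us some open questions. How much does the barrier differ from level to level? Which way does each change of level point? And what do the levels give for the reaction energy?

The setting, unless another is named: electronic energy, B3LYP-D3(BJ)/def2-SVP, the gas phase, with a barrier measured from the separated molecules.

We take the other levels in the order their names suggest, beginning with the shifts. In electronic energy in the gas phase, the change from B3LYP-D3(BJ)/def2-SVP to B3LYP/6-31G(d)//B3LYP-D3(BJ)/def2-SVP raises the barrier, counted from the separated molecules, by 7.8 kcal/mol. Next we turn to another functional on the same basis set: in electronic energy in the gas phase, the change from B3LYP-D3(BJ)/def2-SVP to PBE0-D3(BJ)/def2-SVP//B3LYP-D3(BJ)/def2-SVP lowers the barrier, counted from the separated molecules, by 1.8 kcal/mol. Last, one basis set along, in electronic energy in the gas phase, the change from B3LYP-D3(BJ)/def2-SVP to PBE0-D3(BJ)/def2-TZVP//B3LYP-D3(BJ)/def2-SVP moves the barrier, counted from the separated molecules, by 0.8 kcal/mol: the two values count as about the same.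

So how high does the barrier stand at each of these levels? The barrier in electronic energy above the separated molecules in the gas phase, always with the saddle point and the minima on both sides as optimised at B3LYP-D3(BJ)/def2-SVP, comes to 17.0 kcal/mol at B3LYP-D3(BJ)/def2-SVP, 24.8 kcal/mol at B3LYP/6-31G(d), 15.2 kcal/mol at PBE0-D3(BJ)/def2-SVP and 17.8 kcal/mol at PBE0-D3(BJ)/def2-TZVP.

Now we turn to the product side of the board. The path from the two reactants to `Fc1cc(F)cc(C[C@H]2CC(Br)=CCO2)c1` carries a reaction energy that comes to -30.4 kcal/mol in electronic energy between the separate, relaxed molecules of the two sides at B3LYP-D3(BJ)/def2-SVP in the gas phase. Beside it we write a reaction energy that comes to -24.0 kcal/mol in electronic energy between the separate, relaxed molecules of the two sides at B3LYP/6-31G(d)//B3LYP-D3(BJ)/def2-SVP in the gas phase. Next on the board comes a reaction energy that comes to -39.0 kcal/mol in electronic energy between the separate, relaxed molecules of the two sides at PBE0-D3(BJ)/def2-SVP//B3LYP-D3(BJ)/def2-SVP in the gas phase. The last name in our row carries a reaction energy that comes to -33.6 kcal/mol in electronic energy between the separate, relaxed molecules of the two sides at PBE0-D3(BJ)/def2-TZVP//B3LYP-D3(BJ)/def2-SVP in the gas phase.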